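Two bonds have to be made in `CC(=O)[C:3]#[N+:5][S-:4].COC[C:7](c1ncco1)=[O:2]>>COC[C@:7]1(c2ncco2)[S:4][N:5]=[C:3](C(C)=O)[O:2]1`: C3-O2 and S4-C7. No bond is drawn as broken outright. The triple bond C3-N5 is drawn as a double bond on the product side, and O2-C7 drops to a single bond.

In `CC(=O)[C:3]#[N+:5][S-:4]`, C3 carries an acetyl group and is triply bonded to N5, which bears the formal positive charge. S4, bonded to N5, bears the formal negative charge. The atoms that take up the new bonds on this side, C3 and S4, are the two ends of the chain C3, N5, S4. In `COC[C:7](c1ncco1)=[O:2]`, C7 is the carbonyl carbon, double-bonded to O2, and it carries a methoxymethyl group and an oxazole ring. That oxazole ring is attached through the carbon between its nitrogen and its oxygen. The labels give the pairing: the C3 end of the chain meets O2, and the S4 end meets C7.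

The product `COC[C@@:7]1(c2ncco2)[O:2][C:3](C(C)=O)=[N:5][S:4]1` holds a five-membered ring of one sulfur, one nitrogen, one oxygen and two carbon atoms. In that ring, O2 links C3 and C7, S4 links N5 and C7, and N5 is double-bonded to C3. The acetyl group stays on C3. The methoxymethyl group and the oxazole ring stay on C7, which ends up with four different groups.

As drawn, from left to right, this step is a 1,3-dipolar cycloaddition of a nitrile sulfide to a carbonyl group.

The setting, unless another is named: electronic energy, B3LYP-D3(BJ)/def2-SVP, the gas phase, with a barrier measured from the complex of the two partners. By bond order is meant the Wiberg bond order in the IAO basis, by charge the IAO charge. Along the path the bonds change in one stage.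

The path is followed from the reactant end, and the eye goes to C3-O2 and S4-C7. 1% into the stretch of the path in which the bonds change, the electronic energy at B3LYP-D3(BJ)/def2-SVP in the gas phase stands at 2.8 kcal/mol above the complex of the two partners; C3-O2 is 2.51 Å long (bond order 0.04), S4-C7 is 2.91 Å long (0.09).

Where does the transition state lie? The transition state comes at 47% of the stretch of the path in which the bonds change. At the saddle point the labels to read remain C3, O2, S4 and C7. 47% into the stretch of the path in which the bonds change, the electronic energy at B3LYP-D3(BJ)/def2-SVP in the gas phase stands at 9.0 kcal/mol above the complex of the two partners; C3-O2 is 1.97 Å long (bond order 0.31), S4-C7 is 2.54 Å long (0.32).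

How high is the barrier? The calculation arrives at a barrier that comes to 9.0 kcal/mol above the complex of the two partners, in electronic energy at B3LYP-D3(BJ)/def2-SVP in the gas phase. Beside it stands a barrier that comes to 9.5 kcal/mol above the complex of the two partners, in electronic energy at ωB97M-V/def2-TZVP//B3LYP-D3(BJ)/def2-SVP in the gas phase.

How far have the forming bonds C3-O2 and S4-C7 come at the saddle point? At the transition state the two forming bonds stand, on average, at 32% of their change in bond order; under 40% counts as early and over 60% as late, so it is early; the per cent of the stretch measures something else, the place on the way.

The path goes on beyond the point at 47% of the stretch of the path in which the bonds change: the energy there is still 29.7 kcal/mol above the minimum at the product end of the path. The step carries a -20.7 kcal/mol reaction energy between the minima at the two ends of the path, in electronic energy at B3LYP-D3(BJ)/def2-SVP in the gas phase. For steps of this kind the more reliable ωB97M-V/def2-TZVP puts the reaction energy about 13 kcal/mol lower than B3LYP-D3(BJ)/def2-SVP does, which would make it about -34 kcal/mol for this step.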